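For the step `C/[CH:4]=[CH:9]/[CH2:5][O:6]/[CH:8]=[CH:1]\c1ccc(C#N)cc1>>C[C@@H:4]([CH:9]=[CH2:5])[C@@H:1](c1ccc(C#N)cc1)[CH:8]=[O:6]`, how high is the barrier, how long are the forming and the breaking bond at the transition state, and where on the path does that transition state stand?

The forecaster pictured six atoms in one array running from C1 round to C4. In the reactant as drawn, O6 links C8 to C5, the aryl ring with its cyano group stands on C1, and the methyl group stands on C4. C1-C4 forms and O6-C5 breaks. C8-O6 rises to a double bond and C5-C9 rises to a double bond, while C1-C8 drops to a single bond and C9-C4 drops to a single bond. In the product, C8 is an aldehyde carbon and C5 ends a vinyl group. As drawn, from left to right, this step is a Claisen-type [3,3]-sigmatropic rearrangement of an allyl vinyl or allyl aryl ether, sulfide or amine.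

The forecaster reasoned that the boat arrangement would suffer eclipsing along the ring. It mistakenly reasoned that the aryl group and the methyl group would come into closer proximity, though for this reactant a boat holds them further apart than a chair does. The forecaster concluded that these two costs, as it saw them, would put the barrier above the value for a chair. It thought that the aryl group could take up some partial charge or radical character at C1 and lower the cost a little. The methyl group on C4 should weakly assist the cleavage. For the geometry, the forecaster expected O6-C5 to be stretched only moderately and C1-C4 to be still long. The forecaster reasoned that substitution at both ends of the forming bond and the boat shape would stretch C1-C4 further. It expected both bonds to stand roughly midway between their reactant and product values. The forecaster concluded that the transition state would be central.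

For the energies, what follows is electronic energy at ωB97M-V/def2-TZVP on geometries from B3LYP-D3(BJ)/def2-SVP in the gas phase, with each barrier counted from the reactant at its lowest located minimum, wherever nothing else is named. The transition state computed for this step is a boat. The energy balance of the step is a reaction energy that comes to -12.8 kcal/mol in electronic energy between the reactant and the product, each at its lowest located minimum at ωB97M-V/def2-TZVP//B3LYP-D3(BJ)/def2-SVP in the gas phase. The saddle point carries a single imaginary frequency of 269i cm-1. For the climb to it, the calculation gives a barrier of 34.2 kcal/mol in electronic energy above the reactant at its lowest located minimum at ωB97M-V/def2-TZVP//B3LYP-D3(BJ)/def2-SVP in the gas phase. The blind forecast of 33.0 kcal/mol for the barrier in electronic energy above the reactant at its lowest located minimum at ωB97M-V/def2-TZVP//B3LYP-D3(BJ)/def2-SVP in the gas phase proved 1.2 kcal/mol too low, which counts as a hit.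

The geometry comes next. The breaking bond has an O6-C5 distance of 1.44 Å at the reactant end of the path and an O6-C5 distance of 2.16 Å at the transition state. The forecast of 1.95 Å for O6-C5 proved 0.21 Å too short. The forming bond has a C1-C4 distance of 1.56 Å at the product end of the path and a C1-C4 distance of 2.59 Å at the transition state. The forecast of 2.32 Å for C1-C4 proved 0.27 Å too short.

Turning to the electronic structure, by bond order is meant the Wiberg bond order in the IAO basis, by charge the IAO charge, at B3LYP-D3(BJ)/def2-SVP. The optimised saddle point has a bond order of 0.22 for C1-C4 at the transition state and a bond order of 0.26 for O6-C5. Around the ring stand a bond order of 1.50 for C8-O6 and a bond order of 1.48 for C5-C9. Beside them stand a bond order of 1.40 for C1-C8 and a bond order of 1.49 for C9-C4. Charges at the breaking bond are -0.33 e on O6 at the reactant end of the path and -0.45 e on O6 at the transition state. Its carbon end shows -0.04 e on C5 at the reactant end of the path and -0.14 e on C5 at the transition state.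

The remaining question is the position of the transition state on the path. The path has a single stage. Of the stretching of the two forming and breaking bonds in the imaginary mode, O6-C5 makes up 64%. Along the path O6-C5 changes before C1-C4. C1-C4 stands at 23% of its change in bond order at the transition state, and O6-C5 stands at 71% of its change in bond order. Against the guess that both bonds would stand roughly midway, C1-C4 falls short of midway and O6-C5 lies beyond it. O6-C5 is further along than C1-C4 at the transition state. On average the two forming and breaking bonds stand at 47% of their change in bond order at the transition state. The blind forecast that the transition state would be central holds: this is a central transition state.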